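`COC(=O)[c:1]1[cH:5][cH:3]oc(=O)[cH:9]1.CC(=O)[C:6]#[CH:4]`

A ring oxygen sits on C3, the lactone carbonyl carbon sits on C9, and an acetyl group sits on C6 in the step `COC(=O)[c:1]1[cH:5][cH:3]oc(=O)[cH:9]1.CC(=O)[C:6]#[CH:4]>>COC(=O)[C:1]1=[CH:5][C@H:3]2OC(=O)[C@@H:9]1[C:6](C(C)=O)=[CH:4]2`.

The step drawn here, read from left to right, is a Diels-Alder reaction of a 2-pyrone with an alkyne.

What are the two molecules on the left? The first, `COC(=O)[c:1]1[cH:5][cH:3]oc(=O)[cH:9]1`, is a six-membered ring of five carbons and one oxygen. Read from that oxygen, the ring runs through C3, C5, C1 and C9 to the lactone carbonyl carbon, which closes back onto the oxygen. Its two ring double bonds, in the usual way of drawing it, are C5-C3 and C9-C1. C1 carries a methyl ester group, and C3, C5 and C9 each carry one hydrogen. The second, `[CH:4]#[C:6]C(C)=O`, is a chain of four carbons: C4 is its terminal carbon and bears one hydrogen, a triple bond joins C4 to C6, and C6 bears the acetyl group.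

Which bonds are new, and which are gone? Two bonds form and none breaks: C9-C6 and C3-C4. C9 is joined to the acetyl-bearing carbon of the alkyne, and C3 to its terminal carbon.

What happens to the bonds next to these? C1-C5 rises to a double bond. C9-C1 drops to a single bond, and so does C5-C3. C6-C4, a triple bond on the left, is a double bond on the right.

What is the molecule on the right? `COC(=O)[C:1]1=[CH:5][C@@H:3]2[CH:4]=[C:6](C(C)=O)[C@H:9]1C(=O)O2` is a bicycle with C3 and C9 as its bridgeheads, each bearing one hydrogen. Three bridges of two atoms each link them: C5 and C1; C4 and C6; the lactone oxygen and the lactone carbonyl carbon.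

A reaction energy is the difference between the separate, relaxed molecules of the two sides; both levels are run on one set of geometries, from B3LYP-D3(BJ)/def2-SVP; the comparison is of electronic energies in the gas phase.

This step's reaction energy reads -43.8 kcal/mol at B3LYP-D3(BJ)/def2-SVP and -45.0 kcal/mol at ωB97M-V/def2-TZVP; that is a shift of -1.2 kcal/mol.

For this class (389 counted steps), the shift has a median of -2.1 kcal/mol, eight of ten from -3.2 kcal/mol to -1.2 kcal/mol; among those counted, this step lies at the upper end of that span.

On a further step of the class, the reaction energy at ωB97M-V/def2-TZVP is estimated as the one at B3LYP-D3(BJ)/def2-SVP less 2.1 kcal/mol; the margin is 1.1 kcal/mol (how far the span above reaches from its median); that margin is on the change of level alone.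

On this step: -43.8 kcal/mol less 2.1 kcal/mol gives -45.9 kcal/mol; the calculation at ωB97M-V/def2-TZVP has -45.0 kcal/mol; 0.9 kcal/mol apart, inside the margin.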